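In the step `C[C@@H:7]1[CH:4]=[C:2](C2CC2)[CH2:1][S:9]1(=O)=O>>C/[CH:7]=[CH:4]/[C:2](C1CC1)=[CH2:1].O=[S:9]=O`, C7 bears a methyl group and one hydrogen and is a stereocentre as drawn, C2 bears a cyclopropyl group, and S9 bears two doubly bonded oxygen atoms. The left side is one molecule, `C[C@@H:7]1[CH:4]=[C:2](C2CC2)[CH2:1][S:9]1(=O)=O`, a five-membered ring with sulfur as its only atom other than carbon; the right side holds two separate molecules, the diene `[CH2:1]=[C:2](/[CH:4]=[CH:7]/C)C1CC1` and sulfur dioxide `O=[S:9]=O`. The step drawn here, read from left to right, is a cheletropic loss of sulfur dioxide from a 3-sulfolene to a diene. The ring is closed through S9, which is bonded to C7 and to C1. On the product side both of these links are gone: C7-S9 breaks and C1-S9 breaks, and S9 leaves with its two oxygen atoms as the free molecule. The one carbon-carbon double bond of the ring lies between C4 and C2, and C4-C2 drops to a single bond. C7-C4 rises to a double bond, and C2-C1 rises to a double bond. Both of these lie between carbons that are already joined in the ring. C1 is a terminal methylene carbon in the diene. The stereocentre at C7 is gone, and the C7-C4 double bond is drawn with the methyl group and C2 trans to each other. The geometries come from B3LYP-D3(BJ)/def2-SVP and stay the same at both levels; each reaction energy is taken between the separate, relaxed molecules of the two sides; the energies are electronic, in the gas phase. This step's reaction energy reads 1.9 kcal/mol at B3LYP/def2-SVP and 9.5 kcal/mol at B3LYP-D3(BJ)/def2-SVP; that is a shift of +7.6 kcal/mol. Among the 493 steps counted for this class, the shift has a median of +7.6 kcal/mol, eight of ten from +6.3 kcal/mol to +10.1 kcal/mol; among those counted, this step lies inside that span. For a further step of this class, add 7.6 kcal/mol to its reaction energy at B3LYP/def2-SVP to estimate the one at B3LYP-D3(BJ)/def2-SVP, give or take 2.5 kcal/mol (how far the span above reaches from its median); the margin is on the shift between the two levels alone, not on how accurate either level is. On this step 1.9 kcal/mol plus 7.6 kcal/mol gives 9.5 kcal/mol, which is the value computed at B3LYP-D3(BJ)/def2-SVP to the tenth. B3LYP-D3(BJ)/def2-SVP puts this step's reaction energy too low: on the same geometries ωB97M-V/def2-TZVP gives +18.3 kcal/mol.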